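Let me read the drawing before anything else. I have `C[C:6]#[N+:3][CH2-:9]` and `C1CO[CH:2]=[CH:1]C1`. The methyl group sits on C6. In `[CH:6]#[N+:3][CH2-:9]` a hydrogen sits on C6 in its place. N3 stands next to C6, and N3 carries C9, a methylene end. On the ring partner, C2 carries the ring oxygen. C1 is joined to C2 by the double bond and carries a ring methylene.

I write out the whole step: `C[C:6]#[N+:3][CH2-:9].C1CO[CH:2]=[CH:1]C1>>C[C:6]1=[N:3][CH2:9][C@@H:1]2CCCO[C@H:2]12`. C6-C2 forms. C9-C1 forms. C2-C1 drops to a single bond, and C6-N3 drops from a triple to a double bond. So the group I am changing stands on an atom that gains a bond.

What should a methyl group on C6 do? The forecaster reasoned that it would push electron density into the dipole. The forecaster reasoned that C6 would then accept electrons from C2 less well. It argued that the methyl group would also get in the way as C6 came up to C2. It reasoned that the methyl group would stabilize the free molecule and make the climb from the separated molecules longer. The forecaster expected the hydrogen member to have the lower barrier and guessed the size of the gap.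

Unless something else is named, an energy here is an electronic energy at ωB97M-V/def2-TZVP on geometries from B3LYP-D3(BJ)/def2-SVP in the gas phase and a barrier is counted from the separated molecules. The blind forecast that the hydrogen member would have the lower barrier does not hold: the barrier in electronic energy above the separated molecules at ωB97M-V/def2-TZVP//B3LYP-D3(BJ)/def2-SVP in the gas phase for the hydrogen member, 13.5 kcal/mol, is higher than that for the methyl member, 12.0 kcal/mol. As for the size, the blind forecast of 2.0 kcal/mol for the gap by which the hydrogen member would lie below the other, both barriers taken in electronic energy above the separated molecules at ωB97M-V/def2-TZVP//B3LYP-D3(BJ)/def2-SVP in the gas phase, came out 3.5 kcal/mol too large. In the calculation, the barrier in electronic energy above the separated molecules at ωB97M-V/def2-TZVP//B3LYP-D3(BJ)/def2-SVP in the gas phase of the methyl member lies 1.5 kcal/mol below that of the hydrogen member.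

I turn to the transition states now. Bond orders are Wiberg bond orders in the IAO basis and charges are IAO charges, at B3LYP-D3(BJ)/def2-SVP. The group stands on C6. The bond to ask about now is C6-C2. C6-C2 at the transition state of the hydrogen member, 2.40 Å, is longer than that bond at the transition state of the methyl member, 2.30 Å. Then the other new bond, C9-C1. C9-C1 at the transition state of the methyl member, 2.53 Å, is longer than that bond at the transition state of the hydrogen member, 2.38 Å.

I take each member on its own. Within the methyl member, C6-C2 at the transition state of the methyl member, 2.30 Å, is shorter than C9-C1, 2.53 Å. C6-C2 and C9-C1 are about equally far along at the transition state of the methyl member. Within the hydrogen member, C6-C2 at the transition state of the hydrogen member, 2.40 Å, and C9-C1, 2.38 Å, are about the same. At the transition state of the hydrogen member, C9-C1 and C6-C2 are about equally far along. The transition state is early in both members.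

Where does each step end? The reaction energy in electronic energy between the separate, relaxed molecules of the two sides at ωB97M-V/def2-TZVP//B3LYP-D3(BJ)/def2-SVP in the gas phase for the hydrogen member, -70.8 kcal/mol, is higher than that for the methyl member, -73.7 kcal/mol.

Now the charges on the reacting atoms. I begin at C6, the carbon with the group on it. The charge on C6 at the transition state of the hydrogen member, -0.14 e, is more negative than that at the transition state of the methyl member, 0.06 e. The two members are about the same in the charge on C2 and the charge on C1, all at the transition state. That leaves C9, the methylene end. The charge on C9 at the transition state of the methyl member, -0.25 e, is more negative than that at the transition state of the hydrogen member, -0.21 e.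

Does the charge on C9 go along with the barrier in this pair?

In this pair the lower barrier in electronic energy above the separated molecules at ωB97M-V/def2-TZVP//B3LYP-D3(BJ)/def2-SVP in the gas phase goes with the more negative charge on C9 at the transition state.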